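Look at the two molecules as drawn. In `CC/[CH:4]=[N+:9](/C)[CH2-:3]` the carbon C4 carries an ethyl group and one hydrogen, C3 is a bare methylene end with the formal negative charge, and N9 between them carries a methyl group and the formal positive charge. In `CC(C)[C:1]#[CH:5]` the carbon C1 carries an isopropyl group, and C5 carries only a hydrogen. What can these two do? C3 and C4 are the ends of a three-atom unit, C1 and C5 are the ends of a triple bond, and each end of one must find an end of the other.

You can pair them in two ways. Joining the two substituted carbons gives the substituted carbon at substituted carbon path, `CC/[CH:4]=[N+:9](/C)[CH2-:3].CC(C)[C:1]#[CH:5]>>CC[C@H:4]1[N:9](C)[CH2:3][CH:5]=[C:1]1C(C)C`, where C4-C1 and C3-C5 form. Crossing them gives the substituted carbon at unsubstituted carbon path, `CC/[CH:4]=[N+:9](/C)[CH2-:3].CC(C)[C:1]#[CH:5]>>CC[C@H:4]1[N:9](C)[CH2:3][C:1](C(C)C)=[CH:5]1`, where C4-C5 and C3-C1 form. Either way a ring of five atoms closes, C4-N9 drops to a single bond, and the triple bond C1-C5 ends as a double bond. Where do the groups land? In `CC[C@@H:4]1[C:1](C(C)C)=[CH:5][CH2:3][N:9]1C` the ethyl-bearing C4 and the isopropyl-bearing C1 are ring neighbours. In `CC[C@@H:4]1[CH:5]=[C:1](C(C)C)[CH2:3][N:9]1C` C1 sits next to C3, and C4 sits next to C5, which bears a hydrogen.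

What would you forecast from this alone? The forecaster thought that an alkyne with only an alkyl group would offer a weak electronic preference. It reasoned that the bond between the two substituted carbons would have to form with ethyl and isopropyl on adjacent reacting atoms, and that this would raise that transition state. It expected each substituent to face a hydrogen across the forming bonds of the crossed pairing. The forecaster judged that this relief would outweigh the weak electronic matching. The forecaster expected that the substituted carbon at unsubstituted carbon path would have the lower barrier.

What follows is electronic energy at ωB97M-V/def2-TZVP on geometries from B3LYP-D3(BJ)/def2-SVP in the gas phase, with each barrier counted from the separated molecules, wherever nothing else is named. The blind forecast that the substituted carbon at unsubstituted carbon path would have the lower barrier does not hold: the barrier in electronic energy above the separated molecules at ωB97M-V/def2-TZVP//B3LYP-D3(BJ)/def2-SVP in the gas phase on the substituted carbon at unsubstituted carbon path, 2.7 kcal/mol, and that on the substituted carbon at substituted carbon path, 2.5 kcal/mol, are about the same.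

How far have the bonds come at these saddle points? The bond orders are of Wiberg's kind, in the IAO basis and the charges are IAO charges, at B3LYP-D3(BJ)/def2-SVP. Start with the substituted carbon at substituted carbon path, where the reacting atoms form a ring of five atoms at the transition state. C4-C1 has covered 19% of the way to its product bond order at the transition state of the substituted carbon at substituted carbon path, and C3-C5 has covered 20% of the way to its product bond order. Does one of the two bonds stand in front? C3-C5 and C4-C1 are about equally far along at the transition state of the substituted carbon at substituted carbon path.

Turn now to the substituted carbon at unsubstituted carbon path, where the reacting atoms again form a ring of five atoms. C4-C5 has covered 19% of the way to its product bond order at the transition state of the substituted carbon at unsubstituted carbon path, and C3-C1 has covered 19% of the way to its product bond order. There too, C4-C5 and C3-C1 are about equally far along at the transition state of the substituted carbon at unsubstituted carbon path. Where on the path do the two saddle points stand? The transition state is early in both paths.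

Now set the two barriers side by side: the barrier in electronic energy above the separated molecules at ωB97M-V/def2-TZVP//B3LYP-D3(BJ)/def2-SVP in the gas phase of the substituted carbon at substituted carbon path and that of the substituted carbon at unsubstituted carbon path lie 0.2 kcal/mol apart, which counts as about the same. And the choice between the paths? The substituted carbon at substituted carbon path and the substituted carbon at unsubstituted carbon path lie too close to name a winner.

Do the atoms differ in charge at the saddle points? The two paths are about the same in the charge on C4 and the charge on C3, all at the transition state. The alkyne carbons are the ones to look at next. The calculation places -0.08 e on C1 at the transition state of the substituted carbon at substituted carbon path and -0.28 e on C5. The other path carries -0.28 e on C5 at the transition state of the substituted carbon at unsubstituted carbon path and -0.07 e on C1.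

What of the barriers from the method that built the geometries? The barrier in electronic energy above the separated molecules at B3LYP-D3(BJ)/def2-SVP in the gas phase on the substituted carbon at unsubstituted carbon path, -0.3 kcal/mol, and that on the substituted carbon at substituted carbon path, -0.5 kcal/mol, are about the same. And the products at the end of each path? The reaction energy in electronic energy between the separate, relaxed molecules of the two sides at ωB97M-V/def2-TZVP//B3LYP-D3(BJ)/def2-SVP in the gas phase on the substituted carbon at unsubstituted carbon path, -85.5 kcal/mol, and that on the substituted carbon at substituted carbon path, -86.0 kcal/mol, are about the same.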